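Student: If someone sees only the drawn structures of this acetyl shift, how near do they come to what the calculation gives for the transition state?

Let us begin with what the forecaster could see, and what not. It had the reactant `C=[C:2]([C:4](C)=O)[C:5](N)=[CH2:8]` and the product `C=[C:2]=[C:5](N)[CH2:8][C:4](C)=O`, the list of bonds that change, the method and the medium. It had no number of the calculation at all. From the drawings anyone can read the change. The acetyl carbon C4 is attached to C2 in the reactant and to the methylene carbon C8 in the product. C4-C2 breaks and C4-C8 forms. C5-C8 drops to a single bond, and C2-C5 rises to a double bond, so that C2 ends up in the middle of an allene. No hydrogen moves. The reacting atoms C4, C2, C5 and C8 make a ring of four atoms at the transition state.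

The forecaster reasoned that a shift of a carbon group across three atoms should be costly as a class. It thought that two features would soften this. The forecaster argued that the migrating carbon belongs to a carbonyl group, whose empty orbital could take up electron density during the shift. It reasoned that the amino group on C5 should push electron density toward C8, and that C8 would then attack C4 while C2 lets go. The forecaster pictured a polarized transition state with separated charge, and it expected a barrier below what such shifts usually cost. It thought that some cost would remain, since conjugation would be lost and an allene made. For the geometry the forecaster expected both partial bonds to be stretched far from bonding distance, with the forming bond expected to be the longer of the two. It guessed that the transition state would lie centrally on the path.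

Now the calculation, starting with the geometry. In the optimised reactant we find C4-C2 measuring 1.52 Å at the reactant end of the path, and the saddle point has C4-C2 measuring 1.75 Å at the transition state. On that distance, the forecast of 2.10 Å for C4-C2 came out 0.35 Å too long. The new bond comes next: the saddle point shows C4-C8 measuring 1.76 Å, and the path closes with C4-C8 measuring 1.53 Å at the product end of the path. The blind forecast of 2.20 Å for C4-C8 at the transition state came out 0.44 Å too long.

How far have the two bonds come in bond order? A word on definitions: the bond orders are of Wiberg's kind, in the IAO basis and the charges are IAO charges, at B3LYP-D3(BJ)/def2-SVP. At the saddle point one finds C4-C8 with a bond order of 0.69 at the transition state and C4-C2 with a bond order of 0.65. In terms of progress, C4-C8 has covered 71% of the way to its product bond order, while C4-C2 has covered 34% of the way to its product bond order. Averaged, the two forming and breaking bonds have made 52% of their change in bond order on average. As for where the saddle point lies, the blind forecast that the transition state would be central holds: the transition state is central.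

Last, the energy. The convention: the level is ωB97M-V/def2-TZVP//B3LYP-D3(BJ)/def2-SVP in the gas phase and the energies are given in electronic energy, unless something else is named; a barrier is counted from the minimum at the reactant end of the path. The climb to the four-membered arrangement comes out as a barrier of 60.4 kcal/mol in electronic energy above the minimum at the reactant end of the path at ωB97M-V/def2-TZVP//B3LYP-D3(BJ)/def2-SVP in the gas phase. Against that value, the blind forecast of 31.0 kcal/mol for the barrier in electronic energy above the minimum at the reactant end of the path at ωB97M-V/def2-TZVP//B3LYP-D3(BJ)/def2-SVP in the gas phase came out 29.4 kcal/mol too low.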